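Notes to self, starting from the drawing: `O=[C:7]=[C:3](F)F.COC(=O)OC[C:4]#[CH:5]>>COC(=O)OC[C:4]1=[CH:5][C:3](F)(F)[C:7]1=O` On the left, C3 bears two fluorines and is double-bonded to C7, which carries the carbonyl oxygen. In the other molecule, C4 and C5 form a terminal triple bond. C5 carries a hydrogen, and C4 carries a methylene linked through oxygen to the methyl carbonate group. Partner A is `O=[C:7]=[C:3](F)F`, which bears C3 and C7, and partner B is `[CH:5]#[C:4]COC(=O)OC`, which bears C4 and C5. As drawn, from left to right, this step is a [2+2] cycloaddition of a ketene with an alkyne to a cyclobutenone.

Two new bonds are needed, C3-C5 and C7-C4. C3-C7 drops to a single bond, and C4-C5 is drawn triple on the left and double on the right. Bookkeeping for the bonds: the charges are IAO charges and the bond orders are of Wiberg's kind, in the IAO basis, at B3LYP-D3(BJ)/def2-SVP. Do the two new bonds grow at one pace, or does one get going first? How far along are they at the saddle point?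

The optimised saddle point has C3-C5 at 2.76 Å and C7-C4 at 1.95 Å at the transition state. In bond orders, the calculation has C7-C4 with a bond order of 0.35 and C3-C5 with a bond order of 0.11. The old bonds stand at C3-C7 with a bond order of 1.45 and C4-C5 with a bond order of 2.47. As for the sequence, along the path C7-C4 changes before C3-C5. The path runs in two stages through a single transition state, with no minimum between them. The two forming bonds have made 23% of their change in bond order on average at the transition state, and this is an early transition state.

Now the energies. Unless the sentence names something else, read every energy as electronic energy with zero-point energy at ωB97M-V/def2-TZVP on geometries from B3LYP-D3(BJ)/def2-SVP in the gas phase and every barrier as measured from the complex of the two partners. What does it cost to bend each partner into shape? In the calculation, the electronic distortion energy of partner A at B3LYP-D3(BJ)/def2-SVP in the gas phase, 14.9 kcal/mol, is larger than that of partner B, 3.2 kcal/mol. Once bent, the pair has an electronic interaction energy of -13.5 kcal/mol between the two distorted partners at the transition state at B3LYP-D3(BJ)/def2-SVP in the gas phase.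

How high is the climb from the complex? The calculation gives a 14.6 kcal/mol barrier at ωB97M-V/def2-TZVP//B3LYP-D3(BJ)/def2-SVP in the gas phase, in electronic energy with zero-point energy, above the complex of the two partners. And where does the step end? The path closes with a -65.5 kcal/mol reaction energy at ωB97M-V/def2-TZVP//B3LYP-D3(BJ)/def2-SVP in the gas phase, in electronic energy with zero-point energy, between the minima at the two ends of the path.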